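The bonds to be made in `[CH:8]#[N+:2][NH-:6].COC[C:1](C(=O)OC)=[O:4]>>COC[C@:1]1(C(=O)OC)[NH:6][N:2]=[CH:8][O:4]1` are C8-O4 and N6-C1; the bonds to be reduced in order are C8-N2, triple as drawn in the reactant and double in the product, and O4-C1, which drops to a single bond. As drawn, from left to right, this step is a 1,3-dipolar cycloaddition of a nitrile imine to a carbonyl group. No bond breaks outright in this step.

The three-atom partner, `[CH:8]#[N+:2][NH-:6]`, is a chain of C8, N2 and N6. C8 is a terminal carbon that carries one hydrogen, and it is triply bonded to N2, which carries the formal positive charge. N6 carries one hydrogen and the formal negative charge, and it is joined to N2 by a single bond. No further substituent sits on either terminus of this chain.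

The other partner, `COC[C:1](C(=O)OC)=[O:4]`, has its reacting carbonyl group at C1, with O4 doubly bonded to it. Beyond O4, C1 bears two carbon groups: a methoxymethyl group and a methyl ester group, whose carbonyl carbon is attached directly to C1. That ester carbonyl carries no label and takes no part in the bond changes as drawn. The new bonds pair the terminal carbon C8 with the carbonyl oxygen O4, and the terminal nitrogen N6 with the carbonyl carbon C1. At the saddle point the reacting atoms form a ring of five atoms: C8, N2, N6, C1 and O4.

The product, `COC[C@:1]1(C(=O)OC)[NH:6][N:2]=[CH:8][O:4]1`, holds a five-membered ring, and the formal charges are gone. C1 is now a stereocentre bearing O4, N6 and both its carbon groups, drawn as one configuration; N6 keeps its hydrogen, and C8 keeps its own.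

Counted from the separated molecules: electronic energies, gas phase, geometries from B3LYP-D3(BJ)/def2-SVP throughout. 5.5 kcal/mol at M06-2X/def2-TZVP, 4.1 kcal/mol at ωB97M-V/def2-TZVP: this step's barrier moves by -1.4 kcal/mol between the two. Eight of ten of the 39 steps of its class computed alike show a move between -3.3 kcal/mol and -1.5 kcal/mol, with a median of -2.0 kcal/mol: this step lies over the upper end of that span. Add the class's median to a barrier at M06-2X/def2-TZVP: in eight of ten or more of these steps the sum lay within 1.3 kcal/mol of the barrier at ωB97M-V/def2-TZVP; on a next step of the class allow for as much. For this step the sum is 3.5 kcal/mol and the barrier at ωB97M-V/def2-TZVP 4.1 kcal/mol: 0.6 kcal/mol apart, within the allowance; that allowance is the span's longer side: a step can lie beyond the nearer end of the span and within the allowance; without the median added the miss is 1.4 kcal/mol; this step is itself among the 39 steps counted.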